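`C/[N:9]=[N+:2](\C)[N-:5]C(=O)C(F)(F)F.Br[C:4]#[CH:7]>>C[N:9]1[N:2](C)[N:5](C(=O)C(F)(F)F)[C:4](Br)=[CH:7]1`

`C/[N:9]=[N+:2](\C)[N-:5]c1ccccc1Cl.Br[C:4]#[CH:7]>>C[N:9]1[N:2](C)[N:5](c2ccccc2Cl)[C:4](Br)=[CH:7]1`

Read from left to right, both reactions drawn here are of one class: each is a 1,3-dipolar cycloaddition of an azimine to an alkyne.

The trifluoroacetyl member and the 2-chlorophenyl member differ in one group, the one on N5. In the trifluoroacetyl member, N5 carries a carbonyl carbon that bears a trifluoromethyl group; in the 2-chlorophenyl member, N5 carries a benzene ring with a chlorine on the ring carbon next to the point of attachment. The rest of the drawing is shared. Each azimine is an open chain of three nitrogens: N9, N2 and N5. N9 carries a methyl group and is double-bonded to N2. N2 carries a second methyl group and the formal positive charge, and N5 carries the formal negative charge. The partner in both reactions is bromoacetylene, with a carbon-carbon triple bond between C4, which bears the bromine, and C7, which bears a hydrogen. Two bonds form, N9-C7 and N5-C4, and none breaks. N9-N2 drops to a single bond, and C7-C4 drops to a double bond. The changed group therefore sits directly on a reacting atom, one that takes on a new bond. Each product is a five-membered ring with no formal charges, running N9, N2, N5, C4, C7, with methyl groups on N9 and N2 and bromine on C4.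

The kind of energy and the medium stay the same throughout: electronic energy, in the gas phase; a gap is called only where it is larger than 1.0 kcal/mol; both members' barriers are counted from the separated molecules; the energies at both levels rest on the geometries optimised at B3LYP-D3(BJ)/def2-SVP.

The barriers at B3LYP-D3(BJ)/def2-SVP are 7.8 kcal/mol for the trifluoroacetyl member and 17.5 kcal/mol for the 2-chlorophenyl member, a gap of 9.7 kcal/mol with the trifluoroacetyl member as the lower.

At B3LYP-D3(BJ)/def2-TZVP the calculation gives 12.8 kcal/mol for the trifluoroacetyl member and 21.2 kcal/mol for the 2-chlorophenyl member; the trifluoroacetyl member's is the lower by 8.4 kcal/mol.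

Between B3LYP-D3(BJ)/def2-SVP and B3LYP-D3(BJ)/def2-TZVP the two barriers move by +5.0 kcal/mol (the trifluoroacetyl member) and +3.7 kcal/mol (the 2-chlorophenyl member); the 2-chlorophenyl member's barrier less the trifluoroacetyl member's makes a gap of +9.7 kcal/mol before the change and of +8.4 kcal/mol after, a move of 1.3 kcal/mol.

Among 532 counted pairs that 359 reactions of the class form, the sizes of the moves have these medians: 5.1 kcal/mol for a barrier, 0.6 kcal/mol for a gap; for eight of ten gaps the move is 1.4 kcal/mol or less; counted over the 355 pairs whose gap is called at B3LYP-D3(BJ)/def2-SVP: the same order at B3LYP-D3(BJ)/def2-TZVP in 311, the other order in none, too close to call in 44; this pair is among those counted.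

As for a further pair of this class, what the gap is at B3LYP-D3(BJ)/def2-SVP serves as the estimate at B3LYP-D3(BJ)/def2-TZVP, and eight of ten stay within 1.4 kcal/mol of that; against a gap's 0.6 kcal/mol, a barrier's own median move is 5.1 kcal/mol: twice as much or more; none of these numbers says how accurate either level is.

This pair's own move of the gap, 1.3 kcal/mol, lies within the 1.4 kcal/mol that covers eight cases of ten; the pair's order holds: the trifluoroacetyl member has the lower barrier at B3LYP-D3(BJ)/def2-SVP and at B3LYP-D3(BJ)/def2-TZVP.

How often such an estimate holds was counted on some computed cases of the class; for further cases it may hold less often.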